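`CC(=O)/[CH:6]=[CH:7]/[CH:8]=[CH2:1].C[N:3]=[O:5]`

Two bonds have to be made in this step. C1-N3 forms between the methylene end of the diene and the nitrogen of the nitroso compound, and C6-O5 forms between the carbon next to the acetyl group and the oxygen. No bond breaks outright. C1-C8 drops to a single bond, C7-C6 drops to a single bond, and N3-O5 drops to a single bond, while C8-C7 rises to a double bond. The starting materials are the dienone `C=C/C=C/C(C)=O` and the nitroso compound `CN=O`; the product `CC(=O)[C@H]1C=CCN(C)O1` holds a ring of six members in which nitrogen and oxygen are neighbours, with the acetyl group on the carbon bonded to oxygen. With labels the whole step is `CC(=O)/[CH:6]=[CH:7]/[CH:8]=[CH2:1].C[N:3]=[O:5]>>CC(=O)[C@H:6]1[CH:7]=[CH:8][CH2:1][N:3](C)[O:5]1`.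

At the saddle point the reacting atoms form a ring of six atoms, the diene is s-cis and the approach is endo. The saddle point and the minima on both sides were optimised at one level only, and each further level enters as a single point on those structures.

What remains open is a matter of numbers. How high is the barrier at the level that produced the geometries? What do the other levels give for it, and what for the reaction energy? By how much does each differ from the geometry's own level?

For all energies below, the level is B3LYP-D3(BJ)/def2-SVP in the gas phase and the energies are given in electronic energy, unless something else is named; a barrier is counted from the separated molecules. For this cycloaddition, keeping the structures of the saddle point and of the minima on both sides as B3LYP-D3(BJ)/def2-SVP gave them, the barrier in electronic energy above the separated molecules in the gas phase is 2.4 kcal/mol at B3LYP-D3(BJ)/def2-SVP, 9.1 kcal/mol at B3LYP/6-31G(d), 7.5 kcal/mol at M06-2X/6-31G(d), 1.9 kcal/mol at PBE0-D3(BJ)/def2-SVP, 11.8 kcal/mol at ωB97M-V/def2-TZVP and 9.8 kcal/mol at ωB97X-D/6-311+G(d,p).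

The reaction energies are taken in the same order of levels. The geometry's own level yields a reaction energy of -33.7 kcal/mol in electronic energy between the separate, relaxed molecules of the two sides at B3LYP-D3(BJ)/def2-SVP in the gas phase. Next stands a reaction energy of -25.3 kcal/mol in electronic energy between the separate, relaxed molecules of the two sides at B3LYP/6-31G(d)//B3LYP-D3(BJ)/def2-SVP in the gas phase. The third entry is a reaction energy of -40.0 kcal/mol in electronic energy between the separate, relaxed molecules of the two sides at M06-2X/6-31G(d)//B3LYP-D3(BJ)/def2-SVP in the gas phase. The fourth single point returns a reaction energy of -41.4 kcal/mol in electronic energy between the separate, relaxed molecules of the two sides at PBE0-D3(BJ)/def2-SVP//B3LYP-D3(BJ)/def2-SVP in the gas phase. Then comes a reaction energy of -34.2 kcal/mol in electronic energy between the separate, relaxed molecules of the two sides at ωB97M-V/def2-TZVP//B3LYP-D3(BJ)/def2-SVP in the gas phase. The series closes with a reaction energy of -33.4 kcal/mol in electronic energy between the separate, relaxed molecules of the two sides at ωB97X-D/6-311+G(d,p)//B3LYP-D3(BJ)/def2-SVP in the gas phase.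

There remain the shifts of the barrier against the geometry's own level, again level by level. In electronic energy in the gas phase, the change from B3LYP-D3(BJ)/def2-SVP to B3LYP/6-31G(d)//B3LYP-D3(BJ)/def2-SVP raises the barrier, counted from the separated molecules, by 6.7 kcal/mol. In electronic energy in the gas phase, the change from B3LYP-D3(BJ)/def2-SVP to M06-2X/6-31G(d)//B3LYP-D3(BJ)/def2-SVP raises the barrier, counted from the separated molecules, by 5.1 kcal/mol. In electronic energy in the gas phase, the change from B3LYP-D3(BJ)/def2-SVP to PBE0-D3(BJ)/def2-SVP//B3LYP-D3(BJ)/def2-SVP moves the barrier, counted from the separated molecules, by 0.5 kcal/mol, which counts as about the same. In electronic energy in the gas phase, the change from B3LYP-D3(BJ)/def2-SVP to ωB97M-V/def2-TZVP//B3LYP-D3(BJ)/def2-SVP raises the barrier, counted from the separated molecules, by 9.4 kcal/mol. In electronic energy in the gas phase, the change from B3LYP-D3(BJ)/def2-SVP to ωB97X-D/6-311+G(d,p)//B3LYP-D3(BJ)/def2-SVP raises the barrier, counted from the separated molecules, by 7.4 kcal/mol.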